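Groups at the reacting atoms first, read off the reactant `COCc1ccccc1-[n:9]1[n:7][n:3][c:5](C)[n:4]1`. The ring here has five members: four nitrogens and one carbon. N9 carries a benzene ring, and the benzene carbon next to the one attached to N9 holds a methoxymethyl group. C5, the lone ring carbon, carries a methyl group. N3, N4 and N7 carry no substituent at all. Going round the ring: N9 is bonded to N7 and N4, N7 to N3, N3 to C5, and C5 to N4. The reactant has no formal charges as drawn. The right-hand side of the drawing is `COCc1ccccc1[N-:9][N+:4]#[C:5]C` plus `[N:7]#[N:3]`. As drawn, from left to right, this step is a loss of dinitrogen from a 2,5-disubstituted tetrazole to a nitrile imine.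

Now the bonds, for my own later use. The ring opens at two places: C5-N3 breaks and N9-N7 breaks. That cuts the ring into two pieces, one with N7 and N3, the other with N9, N4 and C5. N7 and N3 leave as a separate molecule, and N7-N3 is drawn there as a triple bond. In the open chain, C5-N4 is drawn as a triple bond, N4 bears a formal positive charge and N9 a formal negative charge. The fifth ring link, between N9 and N4, stays in place in the drawing. The benzene ring, its methoxymethyl group and the methyl group on C5 come through as drawn in the reactant.

The geometries come from B3LYP-D3(BJ)/def2-SVP; the barriers, electronic energies in the gas phase, count from the reactant at its lowest located minimum. At B3LYP-D3(BJ)/def2-SVP this step's barrier is 37.1 kcal/mol, at B3LYP-D3(BJ)/def2-TZVP 34.0 kcal/mol: a move by -3.1 kcal/mol. For that change the class's median is -3.5 kcal/mol over 125 steps computed alike; eight of ten lie between -3.8 kcal/mol and -3.2 kcal/mol; this step lies over the upper end of that span. Add the class's median to a barrier at B3LYP-D3(BJ)/def2-SVP: in eight of ten or more of these steps the sum lay within 0.3 kcal/mol of the barrier at B3LYP-D3(BJ)/def2-TZVP; on a next step of the class allow for as much. This step's own sum, 33.6 kcal/mol, misses its barrier at B3LYP-D3(BJ)/def2-TZVP by 0.4 kcal/mol: more than the allowance.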